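Where on the way from reactant to product does the transition state of `CC(C)(C)[C:5]#[N+:2][N-:4][CH:9]=[CH2:6]>>CC(C)(C)[C:5]1=[N:2][N:4]=[CH:9][CH2:6]1` lie, and how high is the barrier that leads to it?

The step drawn here, read from left to right, is a 1,5-electrocyclisation of an N-vinyl nitrile imine.

The answer starts from the drawing. The reactant is an open chain, C5, N2, N4, C9, C6, with a triple bond between C5 and N2, a positive formal charge on N2 and a negative one on N4. A tert-butyl group sits on C5, and C6 is a bare methylene end. The two ends of the chain join, so a ring closes. The product holds a five-membered ring and carries no formal charges. One bond is new: C5-C6 forms. Around the chain, C9-C6 drops to a single bond, N4-C9 rises to a double bond and C5-N2 drops to a double bond. N4-N2 is drawn single on both sides. Three questions are then open. How close have the two ends come at the saddle point? How far have the other bonds moved? Does charge shift at the ends of the new bond?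

The bond orders are of Wiberg's kind, in the IAO basis and the charges are IAO charges, at B3LYP-D3(BJ)/def2-SVP.

For the distance, the saddle point shows C5-C6 measuring 2.40 Å at the transition state, against C5-C6 measuring 1.51 Å at the product end of the path. The new bond stands at a C5-C6 bond order of 0.33 at the transition state, and C5-C6 has made 26% of its change in bond order. The chain between the two ends shows a C5-N2 bond order of 2.07, an N4-N2 bond order of 1.31 and an N4-C9 bond order of 1.37. The remaining link has a C9-C6 bond order of 1.55. This places the saddle point on the path: the transition state is early.

Now the charges at the two ends. The calculation pairs a charge of -0.01 e on C5 at the reactant end of the path with a charge of 0.07 e on C5 at the transition state. The methylene end has a charge of -0.37 e on C6 at the reactant end of the path and a charge of -0.38 e on C6 at the transition state.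

Does any intermediate interrupt the way from chain to ring? The path has a single stage, and the saddle point has a single imaginary frequency of 440i cm-1.

That leaves the height of the step and the place where it ends. For the energies, what follows is electronic energy at M06-2X/def2-TZVP on geometries from B3LYP-D3(BJ)/def2-SVP in the gas phase wherever nothing else is named, with each barrier counted from the minimum at the reactant end of the path. The climb to the saddle point comes out as a barrier of 17.4 kcal/mol in electronic energy above the minimum at the reactant end of the path at M06-2X/def2-TZVP//B3LYP-D3(BJ)/def2-SVP in the gas phase. What does a polar continuum do to it? Going from the gas phase to a conductor-like polarizable continuum model of acetonitrile at B3LYP-D3(BJ)/def2-SVP, in electronic energy, lowers the barrier, counted from the reactant at its lowest located minimum, by 1.1 kcal/mol. And a toluene continuum? Going from the gas phase to the SMD (solvation model based on density) continuum model of toluene at B3LYP-D3(BJ)/def2-SVP, in electronic energy, moves the barrier, counted from the reactant at its lowest located minimum, by 0.0 kcal/mol, which counts as about the same. Where does the ring finally stand relative to the open chain? The step closes with a reaction energy in electronic energy between the minima at the two ends of the path at M06-2X/def2-TZVP//B3LYP-D3(BJ)/def2-SVP in the gas phase that comes to -43.3 kcal/mol.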